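The groups next to the metal come first, as you asked what this rhodium complex does. Here is the step:

`[RhH2+:4]<-1<-2(<-[CH2:3]=[CH:1]1CC(Oc1c3c([C@@](CO)(COC(=O)C)OC3=O)ccc1)=[O:8])(<-[P:6](CCC[P:2]2(C)C)(C)C)<-[OH:5]C>>[RhH+:4]<-1([C@H:1](CC(=[O:8])Oc2cccc3c2C(=O)O[C@]3(CO)COC(=O)C)[CH3:3])(<-[OH:5]C)<-[P:2](CCC[P:6]1(C)C)(C)C`

An arrow shows a ligand atom that lends electrons to the metal, and neighbouring carbons with arrows are held side-on as one unit. At the start Rh4 holds bis(dimethylphosphino)propane and methanol. Beside those groups, Rh4 carries an unnamed hydrogen, the hydrogen H4 and the alkene C1-C3. C3 is the terminal carbon of that alkene. C1 leads through a methylene to an ester carbonyl with O8, and the ester oxygen joins a benzene ring fused to a lactone. The lactone has a stereocentre bearing a hydroxymethyl arm and an acetoxymethyl arm.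

What happens here is an insertion of an alkene into one rhodium-hydrogen bond of a cationic dihydride. The complex is a singly charged cation, computed without a counterion. OrbMol v2 (a neural network potential) produced both energies and geometries. One arrangement of the ligands was computed.

Which atoms move? C3-H4 forms, and Rh4-H4 and Rh4-C3 pass into an agostic contact. In the end drawing, C1 sits on Rh4 as an alkyl carbon and C3 has become a methyl group, while the unnamed hydrogen and the methanol stay on the metal.

The drawing leaves several things open. Does the alkene stand ready for H4 at the start? At the start the alkene is already lined up with the bond from Rh4 to H4. Does H4 leave the metal entirely? At the end H4 and C3 are held by Rh4 in an agostic contact that is not drawn.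

How far has H4 gone at each point? Rh4-H4 is 1.58 Å before the step, 1.62 Å in the transition state and 1.90 Å after the step. At the saddle point Rh4-C3 reads 2.25 Å; it is 2.27 Å before the step and 2.37 Å after the step. After the step C3-H4 stands at 1.17 Å. The saddle-point length of C3-H4 is left out, as the method fixes it less well.

What happens to the alkene carbons meanwhile? At the saddle point C1-C3 measures 1.42 Å; it is 1.38 Å before the step and 1.51 Å after the step. At the transition state Rh4-C1 is 2.16 Å, after the step 2.09 Å. And what does the angle at the metal do? The angle C1-Rh4-H4 goes from about 100° through about 85° in the transition state to 68°.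

Do the phosphorus atoms stay put as the carbons shift? Before the step Rh4-P6 is 2.36 Å, at the transition state 2.31 Å, after the step 2.22 Å. Rh4-P2 is 2.26 Å before the step, 2.30 Å at the saddle point and 2.35 Å after the step.

Does the methanol hydrogen H5 stay near the ester oxygen O8 on the far side of the chain? At the saddle point the contact H5···O8 is 1.7 Å; it is 1.7 Å before the step and 1.6 Å after the step.

Now, how tall is the climb? OrbMol v2 was fitted to ωB97M-V/def2-TZVPD, and a small network taught at that level on like steps corrected the electronic energies. Zero-point energy is left out of the electronic energies, and a hydrogen moves in this step. Energies are gas-phase electronic energy, counted from the first minimum. The step crosses a 3.0 kcal/mol barrier. A single starting conformer stands behind the barrier. The step ends 4.4 kcal/mol below its start.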